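`C1CC1/[CH:5]=[CH:1]/[O:6][CH2:8][CH:2]=[CH2:9]`

C5-C9 forms and O6-C8 breaks; those are the two bonds that have to be made and broken in this step. The starting material is `C1CC1/[CH:5]=[CH:1]/[O:6][CH2:8][CH:2]=[CH2:9]`, an ether with O6 in the middle. On one side of O6 sits C8, a methylene carbon joined to C2, and C2 carries a double bond to the methylene end C9. On the other side sits C1, which holds one hydrogen and a double bond to C5. C5 holds one hydrogen and the cyclopropyl group. The cyclopropyl group is a ring of three carbons, attached through one of them. It is the one group on the chain besides hydrogen.

Read along the chain, the atoms run C5, C1, O6, C8, C2, C9, and the two ends of that run are the pair that join. At the transition state the reacting atoms form a ring of six atoms, in a chair shape. The remaining changes can be read straight off the two drawings. C1-O6 rises to a double bond, and C8-C2 rises to a double bond. C5-C1 drops to a single bond, and C2-C9 drops to a single bond.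

The product is `C1CC1[C@H:5]([CH2:9][CH:2]=[CH2:8])[CH:1]=[O:6]`, an aldehyde. C1 is now the aldehyde carbon, with O6 as its oxygen and one hydrogen on it. C5 is the carbon next to it and carries C1, C9, the cyclopropyl group and one hydrogen. The cyclopropyl group stays on C5, its ring drawn intact. C9 is now a methylene carbon linking C5 to C2, and C2 carries the double bond to C8, the new methylene end. For a synthetic chemist, the three-carbon arm has moved from oxygen to carbon, and it is attached through the atom that used to be its far end. C5 is a stereocentre in the product, drawn with one configuration.

As drawn, this reaction is a Claisen-type [3,3]-sigmatropic rearrangement of an allyl vinyl or allyl aryl ether, sulfide or amine; a card of that class is counted over 53 such reactions that we have computed ourselves, each with a path that joins its two ends; all of them are computed here along the path that passes through a chair-shaped saddle point, start from a 1-substituted allyl vinyl ether, and vary in the (E) group on the end carbon of the vinyl part. A barrier counts from the minimum at the reactant end of the path; all energies are electronic, at ωB97M-V/def2-TZVP//B3LYP-D3(BJ)/def2-SVP in the gas phase. From 28.3 kcal/mol to 32.2 kcal/mol run the middle eight tenths of the card's barriers; the median of all is 30.5 kcal/mol. With each member left out in turn, the median of the others misses its barrier by 1.0 kcal/mol on the mean and comes within two kcal/mol for 79% of them. Made without this reaction, the estimate is 30.5 kcal/mol. The barrier from the calculation itself is 29.9 kcal/mol. That lies inside the span of the card's middle eight tenths. The estimate is 0.6 kcal/mol too high; this miss is about as large as the card's mean error, 1.0 kcal/mol. At the saddle point, C5-C9: between 2.35 Å and 2.40 Å in eight of ten of the card's reactions, 2.36 Å by the card's estimate, 2.37 Å in the calculation; O6-C8: between 1.92 Å and 1.98 Å in eight of ten of the card's reactions, 1.95 Å by the card's estimate, 1.94 Å in the calculation. Judged by how far the bond changes have come, the transition state is central.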